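The bonds to be made and broken, each named by its atom labels, are read from the reaction as drawn: `CC[c:9]1[n:7][n:6][cH:5][n:4][n:10]1.C[C:2]#[CH:3]>>CC[C@:9]12[N:7]=[N:6][C@H:5]([N:4]=[N:10]1)[C:2](C)=[CH:3]2`. The step drawn here, read from left to right, is a Diels-Alder reaction of an azine with an alkyne.

The left side holds two molecules. The azine `CC[c:9]1[n:7][n:6][cH:5][n:4][n:10]1` is a tetrazine, a six-membered ring that runs C9, N7, N6, C5, N4, N10, with an ethyl group on C9 and a hydrogen on C5. The alkyne `[CH:3]#[C:2]C` is propyne, with a methyl group on C2 and a hydrogen on C3. The right side holds one molecule, the bicycle `CC[C@:9]12[CH:3]=[C:2](C)[C@H:5]([N:6]=[N:7]1)[N:4]=[N:10]2`, whose bridgeheads C9 and C5 are linked by three two-atom bridges: N7-N6, N10-N4 and C3-C2. Two bonds form, C9-C3 and C5-C2, and the drawing shows no link between two atoms broken. The ethyl-bearing C9 is now bonded to the hydrogen-bearing C3, and C5, with its hydrogen, to the methyl-bearing C2. C3-C2 is a triple bond on the left and a double bond on the right. N7-N6 and N10-N4 each rise to a double bond. C9-N7, C9-N10, N4-C5 and N6-C5 each drop to a single bond.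

By reaction energy is meant the difference between the separate, relaxed molecules of the two sides; electronic energies in the gas phase are used throughout; one set of geometries, optimised at B3LYP-D3(BJ)/def2-SVP, serves both levels. For this step the calculation gives a reaction energy of -35.9 kcal/mol at M06-2X/def2-TZVP and of -38.8 kcal/mol at ωB97M-V/def2-TZVP, a shift of -2.9 kcal/mol. Over 182 counted steps of this class, shifts run from -4.0 kcal/mol to -2.2 kcal/mol in eight cases of ten, with a median of -3.1 kcal/mol; among those counted, this step lies inside that span. With a further step of this class in hand, take 3.1 kcal/mol off the value at M06-2X/def2-TZVP, and the result estimates that step's reaction energy at ωB97M-V/def2-TZVP; 0.9 kcal/mol is the margin, that span's farthest reach from its median; the margin is on the shift between the two levels alone, not on how accurate either level is. For this step the rule yields -35.9 kcal/mol less 3.1 kcal/mol, that is -39.0 kcal/mol, against -38.8 kcal/mol at ωB97M-V/def2-TZVP, 0.2 kcal/mol away, inside the margin; taken over unchanged, the value at M06-2X/def2-TZVP would lie 2.9 kcal/mol from the one at ωB97M-V/def2-TZVP.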